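The bonds to be made and broken can be read from `CCC(=O)[C:9]1=[CH:1][CH2:13][CH2:11][CH:7]=[C:4]1C.Cl[C:3]#[CH:5]>>CCC(=O)[c:9]1[cH:1][cH:13][cH:11][cH:7][c:4]1C.Cl[CH:3]=[CH2:5]`: C13-H13 and C11-H11 break, while H13-C5 and H11-C3 form. As drawn, from left to right, this step is a transfer of two hydrogens from a cyclohexadiene to an alkyne, drawn as one step.

The ring of `CCC(=O)[C:9]1=[CH:1][CH2:13][CH2:11][CH:7]=[C:4]1C` has six atoms. The propanoyl group stands on C9 and the methyl group on C4. C13 and C11, neighbours in the ring, are its two saturated carbons, and each gives up one hydrogen. The partner `[CH:5]#[C:3]Cl` carries chlorine on C3 and a hydrogen on C5, and each of these two carbons takes up one hydrogen. C5-C3 is drawn as a triple bond on the left and as a double bond on the right. The double bonds C7-C4 and C9-C1 of the reactant become bonds of a benzene ring in `CCC(=O)[c:9]1[cH:1][cH:13][cH:11][cH:7][c:4]1C`, where C13-C11, C13-C1, C11-C7 and C9-C4 gain double-bond character as well.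

The drawing thus settles which atoms change partners, and it leaves two questions open. How high does the saddle point between these structures lie? And how does that height change when one set of structures is treated at several levels of theory? A barrier has a definite meaning only once its kind of energy, its zero, its level and its medium are named. In this discussion, energies are given in electronic energy at ωB97M-V/def2-TZVP//B3LYP-D3(BJ)/def2-SVP in the gas phase and a barrier is counted from the separated molecules, unless something else is named.

The hydrogen transfer faces a barrier that comes to 34.2 kcal/mol in electronic energy above the separated molecules at ωB97M-V/def2-TZVP//B3LYP-D3(BJ)/def2-SVP in the gas phase. What do other levels make of the same saddle point? Keeping the structures of the saddle point and of the minima on both sides as B3LYP-D3(BJ)/def2-SVP gave them, the barrier in electronic energy above the separated molecules in the gas phase is 23.3 kcal/mol at B3LYP-D3(BJ)/def2-SVP, 26.4 kcal/mol at B3LYP-D3(BJ)/def2-TZVP, 23.9 kcal/mol at PBE0-D3(BJ)/def2-TZVP, 29.2 kcal/mol at ωB97X-D/def2-SVP and 34.2 kcal/mol at ωB97M-V/def2-TZVP.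

Three of these values can be set directly against the level that supplied the geometries. With B3LYP-D3(BJ)/def2-SVP as the reference, B3LYP-D3(BJ)/def2-TZVP//B3LYP-D3(BJ)/def2-SVP gives a barrier, counted from the separated molecules, that is 3.1 kcal/mol higher, in electronic energy in the gas phase. Next, with B3LYP-D3(BJ)/def2-SVP as the reference, ωB97X-D/def2-SVP//B3LYP-D3(BJ)/def2-SVP gives a barrier, counted from the separated molecules, that is 5.9 kcal/mol higher, in electronic energy in the gas phase. Finally, with B3LYP-D3(BJ)/def2-SVP as the reference, PBE0-D3(BJ)/def2-TZVP//B3LYP-D3(BJ)/def2-SVP moves the barrier, counted from the separated molecules, by no more than 0.6 kcal/mol, in electronic energy in the gas phase: the two values count as about the same.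

Where does the step lead? The step has a -57.3 kcal/mol reaction energy in electronic energy between the minima at the two ends of the path at ωB97M-V/def2-TZVP//B3LYP-D3(BJ)/def2-SVP in the gas phase. It also has a -62.5 kcal/mol reaction energy in electronic energy between the minima at the two ends of the path at B3LYP-D3(BJ)/def2-SVP in the gas phase.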